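In `CC1(C)C[C@H:9]2[N:5]=[N:4][C@@H:2]1[CH:7]=[N:6]2>>CC1(C)C[CH:9]=[N:6][CH:7]=[CH:2]1.[N:4]#[N:5]` two bonds have to break, C2-N4 and N5-C9. Along the way C2-C7 rises to a double bond, C9-N6 rises to a double bond, N4-N5 rises to a triple bond and N6-C7 drops to a single bond. N4 and N5 leave as `N#N`, and the remaining ring is `CC1(C)[CH:2]=[CH:7][N:6]=[CH:9]C1`. The starting material `CC1(C)C[C@@H:9]2[N:6]=[CH:7][C@H:2]1[N:4]=[N:5]2` carries two methyl groups on the ring carbon bonded to C2. The second member, `CO[C@@]1(C)C[C@@H:9]2[N:6]=[CH:7][C@H:2]1[N:4]=[N:5]2`, has methoxy in place of one of those methyl groups, and nothing else differs. That ring carbon sits next to C2, an atom that loses a bond, and it keeps all four of its own bonds.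

A chemist planning this swap has a short list of questions. What does it do to the barrier? Does C2-N4, the bond closest to the new group, change at the transition state? What about N5-C9? Where does the step end?

Unless something else is named, an energy here is an electronic energy at ωB97M-V/def2-TZVP on geometries from B3LYP-D3(BJ)/def2-SVP in the gas phase, and a barrier is counted from the reactant at its lowest located minimum. On the swap itself, from the methyl member to the methoxy member the barrier in electronic energy above the reactant at its lowest located minimum at ωB97M-V/def2-TZVP//B3LYP-D3(BJ)/def2-SVP in the gas phase goes down by 1.1 kcal/mol, from 11.7 kcal/mol to 10.6 kcal/mol.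

Now the two transition states, one at a time, beginning with the bonds that break. By bond order is meant the Wiberg bond order in the IAO basis, at B3LYP-D3(BJ)/def2-SVP. In the methyl member, how do C2-N4 and N5-C9 compare? N5-C9 at the transition state of the methyl member, 1.81 Å, is shorter than C2-N4, 1.86 Å, and C2-N4 and N5-C9 are about equally far along at the transition state of the methyl member. Now put methoxy on the carbon next to C2 and ask that question again for both bonds. N5-C9 at the transition state of the methoxy member, 1.79 Å, is shorter than C2-N4, 1.86 Å, and C2-N4 and N5-C9 are about equally far along at the transition state of the methoxy member. Laid side by side, the two members are about the same in the C2-N4 distance, the N5-C9 distance, the mean share of their change in bond order that the two breaking bonds have made and the synchronicity, all at the transition state. Where on the path do these structures stand? The transition state is early in both members.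

The step ends at the two products, and the reaction energy in electronic energy between the separate, relaxed molecules of the two sides at ωB97M-V/def2-TZVP//B3LYP-D3(BJ)/def2-SVP in the gas phase for the methoxy member, -35.4 kcal/mol, is lower than that for the methyl member, -34.0 kcal/mol. Last, a second reading of the two barriers: the barrier in electronic energy above the reactant at its lowest located minimum at B3LYP-D3(BJ)/def2-SVP in the gas phase for the methyl member, 8.2 kcal/mol, and that for the methoxy member, 7.4 kcal/mol, are about the same.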